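Problem, for my own notes. Take the step `[H]/N=[C:9](/[NH:7][C:6](=C)C)[NH:8]N>>C=[C:6](C)[NH:8]N.N=[C:9]=[NH:7]`. How high is the barrier above the reactant, and what is the reaction energy? The convention for the answer is given next. The energies are electronic energies at B3LYP-D3/TZVP in the gas phase, each side as the set optimised it, each molecule on its own: the energies and the saddle point come from the RGD1 data set, which assigned the saddle point to this reaction with a trained classifier and reports no path followed from it at a DFT level. Ours are the bond orders (Wiberg, IAO basis) and the IAO charges, at B3LYP-D3(BJ)/def2-SVP on the set's geometries.

Solution. Read the structures before anything else. In the reactant `[H]/N=[C:9](/[NH:7][C:6](=C)C)[NH:8]N`, C9 is the central carbon: it carries an imine nitrogen, N7 and N8. N7 bears the propenyl group through C6, and N8 bears an amino group. In the products, C6 sits on N8 in `C=[C:6](C)[NH:8]N`, and C9 keeps N7 in `N=[C:9]=[NH:7]`. So the propenyl carbon is handed from one nitrogen to the other while the fragment falls apart: N8-C6 forms, N7-C6 breaks, N8-C9 breaks. The reacting atoms are C6, N7, C9 and N8, which makes a ring of four atoms at the transition state.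

What does that ring look like? The optimised saddle point has N8-C6 at 1.70 Å and N7-C6 at 1.79 Å and N8-C9 at 1.53 Å at the transition state.

How far has each changing bond come there? By bond order, N8-C6 stands at 56% of its change in bond order, and N7-C6 stands at 48% of its change in bond order. For the bond that releases the carbodiimide fragment, N8-C9 stands at 26% of its change in bond order. Setting the handover of C6 against that cleavage: at the transition state, N8-C6 is further along than N8-C9, and N7-C6 is further along than N8-C9 at the transition state.

What about the bond that C9 keeps? The calculation finds an N7-C9 bond order of 1.34 at the transition state.

Where does the saddle point sit overall? Here on average the three forming and breaking bonds stand at 44% of their change in bond order, and the saddle point is central.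

How high is the climb? The computed result is a 72.1 kcal/mol barrier above the reactant. What does the split into two molecules cost or give? It comes out as a reaction energy of 22.2 kcal/mol. For the back reaction there is a 49.9 kcal/mol reverse barrier above the separate products.

In short: a barrier of 72.1 kcal/mol above the reactant at B3LYP-D3/TZVP; a reaction energy of 22.2 kcal/mol at B3LYP-D3/TZVP.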